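`F/[CH:2]=[CH:3]/[CH:8]=[CH2:1].CC(=O)/[CH:4]=[CH:7]/Cl`

Six atoms make up the ring in which everything happens: C1, C8, C3 and C2 of the diene `[CH2:1]=[CH:8]/[CH:3]=[CH:2]/F`, and C4 and C7 of the chloro enone `CC(=O)/[CH:4]=[CH:7]/Cl`. C1-C7 forms and C2-C4 forms, and the product is the cyclohexene `CC(=O)[C@@H:4]1[C@H:2](F)[CH:3]=[CH:8][CH2:1][C@H:7]1Cl`. In the drawn structures C1-C8, C3-C2 and C7-C4 each drop to a single bond, while C8-C3 rises to a double bond. The diene reacts in its s-cis shape and the approach is endo.

How high is the barrier of this one saddle point? And what does that figure depend on: the kind of energy, and the place from which the climb is counted?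

A convention comes before any number: the level is ωB97M-V/def2-TZVP//B3LYP-D3(BJ)/def2-SVP in the gas phase and the energies are given in electronic energy, unless something else is named; a barrier is counted from the separated molecules. On that footing the calculation finds a 16.2 kcal/mol barrier in electronic energy above the separated molecules at ωB97M-V/def2-TZVP//B3LYP-D3(BJ)/def2-SVP in the gas phase.

Now the kinds of energy, one after another. With the vibrations of the resting molecules included, the same climb is an 18.2 kcal/mol barrier in electronic energy with zero-point energy above the separated molecules at ωB97M-V/def2-TZVP//B3LYP-D3(BJ)/def2-SVP in the gas phase. The enthalpy of activation is the heat content of the transition state minus that of the starting materials, thermal energy included. For this step it comes out as a 17.2 kcal/mol barrier in enthalpy above the separated molecules at ωB97M-V/def2-TZVP//B3LYP-D3(BJ)/def2-SVP in the gas phase. Free energy is the next kind, and going from electronic energy to free energy (harmonic, 1 atm) at B3LYP-D3(BJ)/def2-SVP in the gas phase raises the barrier, counted from the separated molecules, by 15.7 kcal/mol. The computed value is a 31.9 kcal/mol barrier in free energy (harmonic, 1 atm) above the separated molecules at ωB97M-V/def2-TZVP//B3LYP-D3(BJ)/def2-SVP in the gas phase. Treating the softest vibrations differently leads to a 32.3 kcal/mol barrier in free energy (low modes after Grimme, 1 atm) above the separated molecules at ωB97M-V/def2-TZVP//B3LYP-D3(BJ)/def2-SVP in the gas phase. Changing the standard state as well leaves a 30.4 kcal/mol barrier in free energy (low modes after Grimme, 1 M) above the separated molecules at ωB97M-V/def2-TZVP//B3LYP-D3(BJ)/def2-SVP in the gas phase.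

From where is the climb counted? Is there a second starting point beside the one used up to now? The optimised structures give an 18.4 kcal/mol barrier in electronic energy above the complex of the two partners at ωB97M-V/def2-TZVP//B3LYP-D3(BJ)/def2-SVP in the gas phase. In free energy the same count is a 21.4 kcal/mol barrier in free energy (low modes after Grimme, 1 atm) above the complex of the two partners at ωB97M-V/def2-TZVP//B3LYP-D3(BJ)/def2-SVP in the gas phase. How far apart do the two zeros lie at the level of the geometries? There, counted from the complex of the two partners the barrier in electronic energy at B3LYP-D3(BJ)/def2-SVP in the gas phase is 4.8 kcal/mol higher than counted from the separated molecules. Keep basis-set superposition in mind: with a double-zeta basis, partners that sit close use each other's basis functions, so the complex and the saddle point both come out a few kcal/mol too low relative to the separated molecules.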